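A: The ring to start from is the one the reacting atoms form at the transition state, six atoms in all, and this is the reaction that carries it: `COc1ccc([C@H:8]([CH:7]=[CH2:4])[O:5][C:9]#[N:1])cc1>>COc1ccc(/[CH:8]=[CH:7]/[CH2:4][N:1]=[C:9]=[O:5])cc1`.

B: Walk me through those six atoms in the left-hand structure. Where does the chain begin?

A: At N1, the end of the cyano group. N1 is triply bonded to C9, C9 singly to O5, O5 singly to C8, C8 singly to C7, and C7 doubly to C4.

B: So as drawn on the left they make an open chain, with N1 and C4 as its two ends?

A: Yes. C4 is a terminal methylene, and N1 carries nothing but C9. Between those two ends the new bond appears: N1-C4 forms. In the same step O5-C8 breaks.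

B: What does C8 bear?

A: C8 bears one hydrogen and the aryl group, with the methoxy group para to C8, and it is the stereocentre of the left-hand structure. On the right C8 is an alkene carbon, the double bond is drawn trans, and the stereocentre is gone.

B: And the other four bonds?

A: C8-C7 rises to a double bond and C7-C4 drops to a single bond. C9-O5 rises to a double bond, and N1-C9 goes from triple to double. C9 ends with a double bond to each neighbour.

B: So the group is bound through O5 on the left and through N1 on the right?

A: Exactly: a cyanate on C8 becomes an isocyanate on C4. The three carbons C8, C7 and C4 stay linked, and neither structure carries a formal charge.

B: How high is the barrier to this reorganisation?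

A: Each number in a solvent rests on single points at the gas-phase geometries, in electronic energy at B3LYP-D3(BJ)/def2-SVP, and is set against the gas phase; the barrier is counted from the minimum at the reactant end of the path; up to 0.5 kcal/mol counts as about the same.

A: The calculation puts this rearrangement at a barrier of 7.7 kcal/mol in the gas phase.

B: In acetonitrile the conductor-like model lowers the barrier by 4.3 kcal/mol and SMD lowers it by 4.9 kcal/mol.

A: In toluene the conductor-like model lowers the barrier by 2.2 kcal/mol and SMD lowers it by 2.7 kcal/mol.

B: Acetonitrile leaves the barrier 2.1 kcal/mol below where toluene leaves it, both in the conductor-like model.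

A: The charges are IAO charges.

B: The labelled atoms are N1, C9 and O5 of the cyanate group and C8, C7 and C4 of the allyl chain as drawn, and at them N1-C4 forms, O5-C8 breaks, C9-O5 rises to a double bond, C8-C7 rises to a double bond, N1-C9 goes from triple to double, and C7-C4 drops to a single bond.

A: The labelled atoms bear 0.11 e more charge, whatever its sign, at the transition state than at the reactant end of the path.

B: Take 100 steps computed alike whose labelled atoms bear over 0.10 e more charge, signs aside, at the transition state: acetonitrile in the conductor-like model lowers the barrier in 64 of them, leaves it about the same in 20 and raises it in 16; this step is among the 64 with the lower barrier; in SMD acetonitrile lowers this step's barrier.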